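A forecaster given this step could see the structures, the bonds that change, the level of theory, the medium and the question put to it; it could see no number of the calculation. The step as drawn is `CC(C)(C)O[C@:6]1(C)[CH:9]=[CH:5][C:1]1=O>>CC(C)(C)O/[C:6](C)=[CH:9]/[CH:5]=[C:1]=O`. The step drawn here, read from left to right, is an electrocyclic ring opening of a cyclobutenone to a vinylketene.

The reactant contains a four-membered ring. C1 is the carbonyl carbon of that ring, and C5 and C9 are the two carbons joined by its double bond. C6 is the quaternary carbon, bonded to C1, to C9, to a methyl group and to the oxygen of a tert-butoxy group. Reading across the arrow, C1-C6 breaks and the ring opens to a chain. In the drawing C9-C6 rises to a double bond, C5-C9 drops to a single bond and C1-C5 rises to a double bond. C1 keeps its oxygen and ends up doubly bonded on both sides, in the cumulated arm of the product. The methyl group and the tert-butoxy group stay on C6, now a doubly bonded carbon of the chain.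

The forecaster reasoned that the key feature would be the alkoxy group on C6, the carbon that loses the sigma bond. It reasoned, mistakenly, that a lone pair on that oxygen, which in fact donates electron density rather than accepting it, should help delocalize the electron density building up as the bond lengthens. The forecaster expected the barrier to fall for that reason below the barrier of an unsubstituted cyclobutenone. The ketone should also make the opening easier than in a plain cyclobutene. The forecaster concluded with a single figure for the barrier.

The forecaster pictured the ring pi system redistributing as the sigma bond stretches. It pictured C1-C6 at the saddle point stretched roughly midway between a bonded distance and the nonbonded separation of the open chain. It expected the pi system to be about halfway through its reorganisation at that point. The forecaster concluded that the transition state would be central.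

Unless something else is named, an energy here is an electronic energy at ωB97M-V/def2-TZVP on geometries from B3LYP-D3(BJ)/def2-SVP in the gas phase, and a barrier is counted from the reactant at its lowest located minimum. Across the arrow the calculation has a reaction energy of -4.1 kcal/mol in electronic energy between the separate, relaxed molecules of the two sides at ωB97M-V/def2-TZVP//B3LYP-D3(BJ)/def2-SVP in the gas phase. The medium is the next question, first with acetonitrile and then with toluene. Going from the gas phase to the SMD (solvation model based on density) continuum model of acetonitrile at B3LYP-D3(BJ)/def2-SVP, in electronic energy, moves the barrier, counted from the reactant at its lowest located minimum, by 0.5 kcal/mol, which counts as about the same. Going from the gas phase to the SMD (solvation model based on density) continuum model of toluene at B3LYP-D3(BJ)/def2-SVP, in electronic energy, moves the barrier, counted from the reactant at its lowest located minimum, by 0.4 kcal/mol, which counts as about the same. The height of the saddle point itself is the next quantity, and five levels of theory speak to it. Keeping the structures of the saddle point and of the minima on both sides as B3LYP-D3(BJ)/def2-SVP gave them, the barrier in electronic energy above the reactant at its lowest located minimum in the gas phase is 22.0 kcal/mol at B3LYP-D3(BJ)/def2-SVP, 25.3 kcal/mol at M06-2X/6-311+G(d,p), 26.2 kcal/mol at M06-2X/6-31G(d), 27.3 kcal/mol at ωB97X-D/def2-SVP and 25.8 kcal/mol at ωB97M-V/def2-TZVP. The blind forecast of 27.0 kcal/mol for the barrier in electronic energy above the reactant at its lowest located minimum at ωB97M-V/def2-TZVP//B3LYP-D3(BJ)/def2-SVP in the gas phase was 1.2 kcal/mol too high, which counts as a hit.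

Now the geometry of the breaking bond. The optimised structures have C1-C6 measuring 1.59 Å at the reactant end of the path and C1-C6 measuring 2.11 Å at the transition state. The forecast of 2.12 Å for C1-C6 was 0.01 Å too long, which counts as a hit.

The bonds can also be followed through their electron sharing and the atoms through their charges. Bond orders are Wiberg bond orders in the IAO basis and charges are IAO charges, at B3LYP-D3(BJ)/def2-SVP. The bond that breaks shows a C1-C6 bond order of 0.39 at the transition state, and C1-C6 has made 58% of its change in bond order. The three ring bonds that remain show a C1-C5 bond order of 1.34, a C9-C6 bond order of 1.27 and a C5-C9 bond order of 1.43. At one end of the breaking bond stands a charge of 0.34 e on C1 at the reactant end of the path, beside a charge of 0.34 e on C1 at the transition state. At the other end stands a charge of 0.18 e on C6 at the reactant end of the path, beside a charge of 0.15 e on C6 at the transition state. Along the path the bonds change in one stage. The remaining question is the position of the transition state on the path. The blind forecast that the transition state would be central holds: the saddle point is central.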